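Question: for the step `Br[C:3]#[N+:1][O-:8].Cc1cccc(/[CH:9]=[N:2]/C)c1>>Cc1cccc([C@@H:9]2[O:8][N:1]=[C:3](Br)[N:2]2C)c1`, what barrier and what reaction energy does the calculation give at each of three levels of theory, on one set of optimised structures?

The ring of reacting atoms at the saddle point holds five atoms: C3, N1, O8, C9 and N2. One molecule brings the chain O8, N1, C3, with bromine on C3. The other brings the N2-C9 double bond, with a methyl group on N2 and the methylphenyl ring on C9. Two bonds form, C3-N2 and O8-C9, and they close the ring. N2-C9 drops to a single bond, and C3-N1 is drawn triple on the left side and double in the product. As drawn, from left to right, this step is a 1,3-dipolar cycloaddition of a nitrile oxide to an imine.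

The saddle point and the minima on both sides were optimised at B3LYP-D3(BJ)/def2-SVP in gas phase; the other two levels are single points on those structures. What barrier does each level give for this saddle point? What reaction energy does each give? By how much does the barrier at each single-point level differ from the one at the geometry's own level?

Energies are given in electronic energy at B3LYP-D3(BJ)/def2-SVP in the gas phase, unless something else is named, and a barrier is counted from the separated molecules. Start with the geometry's own level. The calculation gives a 3.6 kcal/mol barrier in electronic energy above the separated molecules at B3LYP-D3(BJ)/def2-SVP in the gas phase. For the whole step it has a reaction energy in electronic energy between the separate, relaxed molecules of the two sides at B3LYP-D3(BJ)/def2-SVP in the gas phase that comes to -43.2 kcal/mol.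

Next comes the level that keeps the functional and changes the basis set. In electronic energy in the gas phase, the change from B3LYP-D3(BJ)/def2-SVP to B3LYP-D3(BJ)/6-31G(d)//B3LYP-D3(BJ)/def2-SVP lowers the barrier, counted from the separated molecules, by 2.0 kcal/mol. This single point carries two numbers for the saddle point, a 1.6 kcal/mol barrier in electronic energy above the separated molecules at B3LYP-D3(BJ)/6-31G(d)//B3LYP-D3(BJ)/def2-SVP in the gas phase and an 8.8 kcal/mol barrier in electronic energy above the complex of the two partners at B3LYP-D3(BJ)/6-31G(d)//B3LYP-D3(BJ)/def2-SVP in the gas phase. The depth of the complex is no sharp number here: in a double-zeta basis close partners borrow each other's basis functions, and that lowers both the complex and the transition state by a few kcal/mol against the separated molecules. For the whole step, the same single point has a reaction energy in electronic energy between the separate, relaxed molecules of the two sides at B3LYP-D3(BJ)/6-31G(d)//B3LYP-D3(BJ)/def2-SVP in the gas phase that comes to -47.0 kcal/mol.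

The last level changes functional and basis set at once. Here the saddle point comes out with a 6.4 kcal/mol barrier in electronic energy above the separated molecules at PBE0-D3(BJ)/def2-TZVP//B3LYP-D3(BJ)/def2-SVP in the gas phase. The whole step carries a reaction energy in electronic energy between the separate, relaxed molecules of the two sides at PBE0-D3(BJ)/def2-TZVP//B3LYP-D3(BJ)/def2-SVP in the gas phase that comes to -47.3 kcal/mol. One shift remains to state. In electronic energy in the gas phase, the change from B3LYP-D3(BJ)/def2-SVP to PBE0-D3(BJ)/def2-TZVP//B3LYP-D3(BJ)/def2-SVP raises the barrier, counted from the separated molecules, by 2.8 kcal/mol.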